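The reacting atoms of `Brc1ccc([C:4](=[S:2])[O:7][c:9]2ccccc2)cc1` lie in a chain of four: S2, C4, O7 and C9. S2 is a terminal sulfur, doubly bonded to C4 and bearing nothing else. C4 is the carbon of the thiono group: beyond S2 and O7 it carries a benzene ring, and that ring bears a bromine atom para to C4. O7 is a bridging oxygen, singly bonded to C4 on one side and to C9 on the other. C9 is a ring carbon of a phenyl group with no substituent, and O7 is its one neighbour outside that ring. S2 and C9 share no bond in the reactant; the link between them runs through C4 and O7. Neither structure carries a formal charge. The reaction as drawn is `Brc1ccc([C:4](=[S:2])[O:7][c:9]2ccccc2)cc1>>Brc1ccc([C:4]([S:2][c:9]2ccccc2)=[O:7])cc1`. As drawn, from left to right, this step is a 1,3 shift of an aryl group from oxygen to sulfur in O-aryl thiono compounds. The phenyl group is the part that changes its place: the C9-O7 bond breaks and a new bond, C9-S2, forms. At the centre of the chain, O7-C4 rises to a double bond and C4-S2 drops to a single bond. What is new in `Brc1ccc([C:4]([S:2][c:9]2ccccc2)=[O:7])cc1` is the thioester unit: O7, which bore two carbons, is now a carbonyl oxygen on C4 alone, and S2, which bore one carbon, now bears both C4 and C9. Both barriers are electronic energies in the gas phase, counted from the reactant at its lowest located minimum, on geometries from B3LYP-D3(BJ)/def2-SVP. -2.8 kcal/mol: by so much this step's barrier moves from M06-2X/def2-TZVP, 46.3 kcal/mol, to ωB97M-V/def2-TZVP, 43.5 kcal/mol. In its class, 253 steps computed alike, the same change comes to -2.6 kcal/mol in the median and to between -2.8 kcal/mol and -2.4 kcal/mol in eight of ten: this step lies at the lower edge of that span. For a next step of this class computed alike, add the class's median to its barrier at M06-2X/def2-TZVP and allow 0.2 kcal/mol either way for the barrier at ωB97M-V/def2-TZVP: no fewer than eight of ten counted steps lay within the allowance. If nothing is added, this step's barrier at M06-2X/def2-TZVP is 2.8 kcal/mol off the one at ωB97M-V/def2-TZVP; with the median added the sum reads 43.7 kcal/mol and misses by 0.2 kcal/mol: within the allowance. This step is one of the 253 steps counted.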